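The groups on and next to the reacting atoms can be read straight off the drawing: `Br[C:7]#[N+:5][O-:1].O=C1C=C(F)C(=O)[CH:4]=[CH:2]1>>O=C1C=C(F)C(=O)[C@H:4]2[C:7](Br)=[N:5][O:1][C@@H:2]12`. As drawn, from left to right, this step is a 1,3-dipolar cycloaddition of a nitrile oxide to an alkene.

The left-hand molecule is a short chain of bromine, C7, N5 and O1. C7 carries the bromine and has a triple bond to N5. N5 bears a formal plus charge, and O1, at the other end of the chain, a formal minus charge.

The partner is a quinone: a six-membered carbon ring with two ketone groups set opposite each other and two ring double bonds between them. One of these double bonds has a fluorine on one of its carbons. The other lies between C4 and C2, and that is the one that reacts. C4 and C2 each bear one hydrogen and no other substituent, and each is bonded directly to a ketone carbon. The ketone carbon on C4 has the fluorine-bearing carbon as its other ring neighbour. The ketone carbon on C2 has the hydrogen-bearing carbon of the fluorinated double bond.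

Reading across the arrow, two bonds form: C7-C4 and O1-C2. The C4-C2 bond drops to a single bond, and the C7-N5 bond is drawn triple on the left and double on the right.

What is new in the product is a ring of C4, C7, N5, O1 and C2, fused to the six-membered ring along C4-C2. C7 keeps its bromine, N5 and O1 carry no formal charge, and C4 and C2 each keep their hydrogen. The fluorine, its double bond and the two ketone groups are drawn unchanged.

Gas phase, electronic energies, barriers from the separated molecules; the geometries come from B3LYP-D3(BJ)/def2-SVP. This step's barrier reads 2.6 kcal/mol at B3LYP-D3(BJ)/def2-SVP and 7.3 kcal/mol at ωB97M-V/def2-TZVP, a move by +4.7 kcal/mol. The 1,453 steps of its class computed alike show +4.9 kcal/mol in the median for that change, eight of ten between +3.8 kcal/mol and +5.7 kcal/mol: this step lies inside that span. In eight of ten or more of these steps the class's median, added to the barrier at B3LYP-D3(BJ)/def2-SVP, gave the barrier at ωB97M-V/def2-TZVP to within 1.1 kcal/mol: on a next step of the class computed alike allow for that much. For this step the sum is 7.5 kcal/mol and the barrier at ωB97M-V/def2-TZVP 7.3 kcal/mol: 0.2 kcal/mol apart, within the allowance.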